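`C[n:2]1[n:5][n:6][c:3](-c2ccccc2-c2ccc(F)cc2)[n:1]1`

Notes to self on one saddle point and the several numbers it carries. Start from the drawing. The heterocycle is a five-membered ring of four nitrogens and one carbon. A methyl group sits on N2, and N1 and N5 are its ring neighbours. C3 bears an aryl ring, and the position next to that link carries a second benzene ring, with fluorine para to the link between the two rings. N6 stands on one side of C3, N1 on the other. The whole step as drawn: `C[n:2]1[n:5][n:6][c:3](-c2ccccc2-c2ccc(F)cc2)[n:1]1>>C[N-:2][N+:1]#[C:3]c1ccccc1-c1ccc(F)cc1.[N:5]#[N:6]`. The step drawn here, read from left to right, is a loss of dinitrogen from a 2,5-disubstituted tetrazole to a nitrile imine. Two bonds break, C3-N6 and N2-N5, and N5 and N6 leave as a separate molecule. N1 stays bonded to both N2 and C3. In the drawn product N1 carries a formal plus charge, N2 carries a formal minus charge, and a triple bond joins C3 and N1, while another joins N5 and N6 in the dinitrogen.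

How high is the saddle point on the way there? And when somebody quotes the barrier of this step, which number do they mean? What does each term do to that number?

The convention for these notes: barriers are counted from the reactant at its lowest located minimum; unless something else is named they are given in electronic energy, in the gas phase, at ωB97M-V/def2-TZVP//B3LYP-D3(BJ)/def2-SVP. For this tetrazole the calculation finds a barrier of 50.4 kcal/mol in electronic energy above the reactant at its lowest located minimum at ωB97M-V/def2-TZVP//B3LYP-D3(BJ)/def2-SVP in the gas phase.

Now the ladder of energy kinds, one rung at a time. Next comes a barrier of 46.8 kcal/mol in electronic energy with zero-point energy above the reactant at its lowest located minimum at ωB97M-V/def2-TZVP//B3LYP-D3(BJ)/def2-SVP in the gas phase. Read as a shift, going from electronic energy to electronic energy with zero-point energy at B3LYP-D3(BJ)/def2-SVP in the gas phase lowers the barrier, counted from the reactant at its lowest located minimum, by 3.6 kcal/mol. The following rung has a barrier of 47.4 kcal/mol in enthalpy above the reactant at its lowest located minimum at ωB97M-V/def2-TZVP//B3LYP-D3(BJ)/def2-SVP in the gas phase. As a shift, going from electronic energy to enthalpy at B3LYP-D3(BJ)/def2-SVP in the gas phase lowers the barrier, counted from the reactant at its lowest located minimum, by 3.0 kcal/mol. Then the step shows a barrier of 46.1 kcal/mol in free energy (harmonic, 1 atm) above the reactant at its lowest located minimum at ωB97M-V/def2-TZVP//B3LYP-D3(BJ)/def2-SVP in the gas phase.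

The treatment of the low modes is the next choice. With that treatment the step shows a barrier of 46.2 kcal/mol in free energy (low modes after Grimme, 1 atm) above the reactant at its lowest located minimum at ωB97M-V/def2-TZVP//B3LYP-D3(BJ)/def2-SVP in the gas phase. Again as a shift, going from electronic energy to free energy (low modes after Grimme, 1 atm) at B3LYP-D3(BJ)/def2-SVP in the gas phase lowers the barrier, counted from the reactant at its lowest located minimum, by 4.2 kcal/mol.

One choice remains. A standard state is the reference pressure or concentration to which every species in a free energy is referred. Changing the reference in the harmonic treatment, the step has a barrier of 46.1 kcal/mol in free energy (harmonic, 1 M) above the reactant at its lowest located minimum at ωB97M-V/def2-TZVP//B3LYP-D3(BJ)/def2-SVP in the gas phase. Changing it with the low modes after Grimme, the step has a barrier of 46.2 kcal/mol in free energy (low modes after Grimme, 1 M) above the reactant at its lowest located minimum at ωB97M-V/def2-TZVP//B3LYP-D3(BJ)/def2-SVP in the gas phase.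

Where does the step lead? The path has a reaction energy in electronic energy between the minima at the two ends of the path at B3LYP-D3(BJ)/def2-SVP in the gas phase that comes to 21.2 kcal/mol. It also has a reaction energy in electronic energy between the minima at the two ends of the path at ωB97M-V/def2-TZVP//B3LYP-D3(BJ)/def2-SVP in the gas phase that comes to 24.3 kcal/mol.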